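In `C[C:4]1(C)[CH2:1][N:3]1[N:5]=O>>C[C:4](C)=[CH2:1].O=[N+:5]=[N-:3]` I have to break two bonds, C4-N3 and C1-N3. No bond between separate atoms has to form. I read the reactant carefully. Its ring has three atoms: C1, C4 and N3. C4 carries two methyl groups, C1 is a methylene end, and N3 carries the nitroso group through N5. On the product side, C4-C1 rises to a double bond and N3-N5 rises to a double bond. The alkene keeps C1 and C4. The other product keeps N3, N5 and the oxygen.

As drawn, from left to right, this step is a cheletropic loss of nitrous oxide from an N-nitrosoaziridine.

Two things are open. How high is the barrier to this step? How far does that number differ from one level to another? I want the reaction energy at each level too.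

I fix the convention now: unless something else is named, an energy here is an electronic energy at B3LYP-D3(BJ)/def2-SVP in the gas phase, and a barrier is counted from the reactant at its lowest located minimum. The saddle point and the minima on both sides were optimised at B3LYP-D3(BJ)/def2-SVP, and I keep those geometries throughout. Every other level here is a single point on them.

I start at the geometry's own level. The step has a barrier in electronic energy above the reactant at its lowest located minimum at B3LYP-D3(BJ)/def2-SVP in the gas phase that comes to 21.8 kcal/mol. For the two sides I take a reaction energy in electronic energy between the separate, relaxed molecules of the two sides at B3LYP-D3(BJ)/def2-SVP in the gas phase that comes to -22.2 kcal/mol.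

Now I swap the basis set alone. The single points give a barrier in electronic energy above the reactant at its lowest located minimum at B3LYP-D3(BJ)/6-31G(d)//B3LYP-D3(BJ)/def2-SVP in the gas phase that comes to 19.0 kcal/mol. The two sides come to a reaction energy in electronic energy between the separate, relaxed molecules of the two sides at B3LYP-D3(BJ)/6-31G(d)//B3LYP-D3(BJ)/def2-SVP in the gas phase that comes to -21.1 kcal/mol. In electronic energy in the gas phase, the change from B3LYP-D3(BJ)/def2-SVP to B3LYP-D3(BJ)/6-31G(d)//B3LYP-D3(BJ)/def2-SVP lowers the barrier, counted from the reactant at its lowest located minimum, by 2.8 kcal/mol.

One level remains, and it keeps that basis set. On the same structures I get a barrier in electronic energy above the reactant at its lowest located minimum at B3LYP/6-31G(d)//B3LYP-D3(BJ)/def2-SVP in the gas phase that comes to 19.8 kcal/mol. For the two sides I have a reaction energy in electronic energy between the separate, relaxed molecules of the two sides at B3LYP/6-31G(d)//B3LYP-D3(BJ)/def2-SVP in the gas phase that comes to -24.7 kcal/mol. In electronic energy in the gas phase, the change from B3LYP-D3(BJ)/def2-SVP to B3LYP/6-31G(d)//B3LYP-D3(BJ)/def2-SVP lowers the barrier, counted from the reactant at its lowest located minimum, by 2.0 kcal/mol.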